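In the reaction drawn as `CC(=O)[C:6](C)=[N+:9]=[N-:2].C/[N:4]=[CH:8]/CC(F)F>>CC(=O)[C@:6]1(C)[N:9]=[N:2][N:4](C)[C@@H:8]1CC(F)F`, the diazo carbon C6 carries a methyl group and an acetyl group, and the chain runs from it through N9 to the terminal nitrogen N2. The imine partner has a methyl group on N4; its carbon C8 carries one hydrogen and a methylene group, and the next carbon along bears two fluorine atoms. As drawn, from left to right, this step is a 1,3-dipolar cycloaddition of a diazo compound to an imine. Two bonds form, C6-C8 and N2-N4. C6-N9 drops to a single bond, and C8-N4 drops to a single bond. The product holds a five-membered ring of C6, N9, N2, N4 and C8.

How high is the saddle point on the way there, and what becomes of that height when the kind of energy or the starting point of the count is changed? Energies are given in electronic energy at ωB97M-V/def2-TZVP//B3LYP-D3(BJ)/def2-SVP in the gas phase and a barrier is counted from the separated molecules, unless something else is named. For this step the calculation finds a 22.0 kcal/mol barrier in electronic energy above the separated molecules at ωB97M-V/def2-TZVP//B3LYP-D3(BJ)/def2-SVP in the gas phase. With zero-point energy included, the figure is a 23.4 kcal/mol barrier in electronic energy with zero-point energy above the separated molecules at ωB97M-V/def2-TZVP//B3LYP-D3(BJ)/def2-SVP in the gas phase.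

Thermal terms come next. The enthalpy of activation is the heat content of the transition state minus that of the starting point, with thermal energy and the pressure-volume term included. For this saddle point the calculation has a 22.6 kcal/mol barrier in enthalpy above the separated molecules at ωB97M-V/def2-TZVP//B3LYP-D3(BJ)/def2-SVP in the gas phase.

Free energy is a different quantity again. In the harmonic treatment, the step shows a 37.6 kcal/mol barrier in free energy (harmonic, 1 atm) above the separated molecules at ωB97M-V/def2-TZVP//B3LYP-D3(BJ)/def2-SVP in the gas phase. The treatment of the low modes is a further choice, and Grimme's scheme yields a 37.9 kcal/mol barrier in free energy (low modes after Grimme, 1 atm) above the separated molecules at ωB97M-V/def2-TZVP//B3LYP-D3(BJ)/def2-SVP in the gas phase. The standard state remains. With it changed, the harmonic treatment yields a 35.7 kcal/mol barrier in free energy (harmonic, 1 M) above the separated molecules at ωB97M-V/def2-TZVP//B3LYP-D3(BJ)/def2-SVP in the gas phase. Grimme's scheme then yields a 36.1 kcal/mol barrier in free energy (low modes after Grimme, 1 M) above the separated molecules at ωB97M-V/def2-TZVP//B3LYP-D3(BJ)/def2-SVP in the gas phase.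

So far every barrier has started from the separated molecules. Where else can the count begin? The two partners also form a complex, and that minimum at the reactant end of the path serves as a zero of its own. From that complex the calculation reports a 28.0 kcal/mol barrier in electronic energy above the complex of the two partners at ωB97M-V/def2-TZVP//B3LYP-D3(BJ)/def2-SVP in the gas phase. In free energy with Grimme's low modes, the same zero yields a 30.5 kcal/mol barrier in free energy (low modes after Grimme, 1 atm) above the complex of the two partners at ωB97M-V/def2-TZVP//B3LYP-D3(BJ)/def2-SVP in the gas phase. How far apart do the two zeros lie? Counted from the complex of the two partners the barrier in electronic energy at B3LYP-D3(BJ)/def2-SVP in the gas phase is 8.8 kcal/mol higher than counted from the separated molecules. The depth of the complex is no sharp number here: in a double-zeta basis close partners borrow each other's basis functions, and that lowers both the complex and the transition state by a few kcal/mol against the separated molecules.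

Where does the step lead? The step has a reaction energy of -15.1 kcal/mol in electronic energy between the minima at the two ends of the path at ωB97M-V/def2-TZVP//B3LYP-D3(BJ)/def2-SVP in the gas phase. The path shows a reaction energy of -8.9 kcal/mol in electronic energy between the minima at the two ends of the path at B3LYP-D3(BJ)/def2-SVP in the gas phase.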